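`[CH2:8]=[S+:1][O-:9].C[C:3](C)=[CH:7]C(=O)C(F)(F)F`

Notes to self. The ring to watch has five atoms, C3, O9, S1, C8 and C7, in that order around, all labelled in the reaction as drawn: `[CH2:8]=[S+:1][O-:9].C[C:3](C)=[CH:7]C(=O)C(F)(F)F>>C[C:3]1(C)[O:9][S:1][CH2:8][C@H:7]1C(=O)C(F)(F)F`.

The step drawn here, read from left to right, is a 1,3-dipolar cycloaddition of a sulfine (a thiocarbonyl oxide) to an alkene.

Two molecules stand on the left. One is the sulfine `[CH2:8]=[S+:1][O-:9]`, whose methylene carbon C8 is double-bonded to S1; S1 carries the formal plus charge and O9, attached to S1, the formal minus charge. The other is the alkene `C[C:3](C)=[CH:7]C(=O)C(F)(F)F`, with its double bond between C3 and C7. The two methyl groups sit on C3 and the trifluoroacetyl group sits on C7, which makes the two alkene carbons unlike. One molecule stands on the right, `C[C:3]1(C)[O:9][S:1][CH2:8][C@H:7]1C(=O)C(F)(F)F`, and it carries no formal charges. Two bonds are new there: C8-C7 forms between the methylene end of the sulfine and the carbon bearing the trifluoroacetyl group, and O9-C3 forms between the oxygen end and the carbon with the two methyl groups. No bond is lost outright. C8-S1 drops to a single bond, and C7-C3 drops to a single bond. C7 ends up as a stereocentre in the product, drawn with one configuration.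

Everything here is at B3LYP-D3(BJ)/def2-SVP in the gas phase, the geometries and harmonic frequencies too; throughout this class two molecules become one; each reaction energy is the difference between the separate, relaxed molecules of the two sides: what the product side has, less what the reactant side has; each species counts as an ideal gas at 1 atm, 298.15 K. In electronic energy the reaction energy is -41.5 kcal/mol, in free energy -21.5 kcal/mol: this step's correction comes to +20.0 kcal/mol. +16.4 kcal/mol is the entropy term by itself: two freely moving molecules have become one, which trades translation and rotation for vibration; zero-point energy and thermal enthalpy make up the other +3.6 kcal/mol of the correction. Whatever the class, over 22,021 computed steps in which two molecules become one, the largest with 28 non-hydrogen atoms, the correction has a median of +18.1 kcal/mol, and four in five lie between +16.1 kcal/mol and +19.7 kcal/mol; so a step of no known class is estimated by its electronic reaction energy plus 18.1 kcal/mol, with 2.0 kcal/mol as the margin. That count is mostly of cycloadditions, though, and a whole class of any kind can lie outside its margin, often at about 15 kcal/mol. Set apart as this class, 512 counted steps show a median correction of +18.6 kcal/mol, with +17.7 kcal/mol to +19.7 kcal/mol for four in five; the step told here stands over that range. The reaction energy in free energy of a further step of this class is estimated by its electronic reaction energy plus 18.6 kcal/mol, the margin being 1.1 kcal/mol, as far as that range reaches from the median; both margins are on the correction between the two kinds of energy, neither on the level's own error. This step by the coarser rule: -23.4 kcal/mol, against -21.5 kcal/mol from the calculation, a gap of 1.9 kcal/mol, inside that rule's margin of 2.0 kcal/mol. With the class's median instead, -41.5 kcal/mol plus 18.6 kcal/mol makes -22.9 kcal/mol, 1.4 kcal/mol away from the computed -21.5 kcal/mol, outside the class's margin of 1.1 kcal/mol; of the two the class's rule lands nearer. Oxidised sulfur needs a larger basis than def2-SVP. This step's electronic reaction energy is better taken from ωB97M-V/def2-TZVP, which on the same geometries gives -34.0 kcal/mol.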